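Same two molecules on the board, two ways to join them. On the left we draw `COC(=O)C[C:9]#[N+:5][S-:4]`, a chain of C9, N5 and S4 with a formal plus on nitrogen and a formal minus on sulfur. On the right we draw `[CH:3]#[C:6]c1cccnc1`, whose triple bond runs from C6, the carbon that carries the pyridine ring, to C3, the carbon that carries a hydrogen. Two new bonds have to form, one from each end of the chain, and each end can go to either alkyne carbon.

That is the fork. On the substituted carbon at carbon path, C9-C6 forms and S4-C3 forms, as in `COC(=O)C[C:9]#[N+:5][S-:4].c1cncc([C:6]#[CH:3])c1>>COC(=O)C[c:9]1[n:5][s:4][cH:3][c:6]1-c1cccnc1`. On the substituted carbon at sulfur path, C9-C3 forms and S4-C6 forms, as in `COC(=O)C[C:9]#[N+:5][S-:4].c1cncc([C:6]#[CH:3])c1>>COC(=O)C[c:9]1[n:5][s:4][c:6](-c2cccnc2)[cH:3]1`. C9-N5 and C3-C6 are drawn triple in the reactants, and on both paths they end up as ring bonds. Either way the product has a five-membered ring. We get `COC(=O)Cc1nscc1-c1cccnc1`, with the pyridine ring on the carbon next to the one carrying the ester side chain, or `COC(=O)Cc1cc(-c2cccnc2)sn1`, with the pyridine ring on the carbon bonded to sulfur.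

So we have some questions for the board. What contact does each end of the chain make at each transition state? Where do the two transition states stand along their paths? How high is each barrier, and how do the two products compare?

We begin with the substituted carbon at carbon path. Its saddle point shows C9-C6 at 2.37 Å and S4-C3 at 2.58 Å at the transition state of the substituted carbon at carbon path. To follow the bonds past their lengths we need a yardstick: bond orders are Wiberg bond orders in the IAO basis, at B3LYP-D3(BJ)/def2-SVP. With that in hand, C9-C6 has made 17% of its change in bond order at the transition state of the substituted carbon at carbon path, and S4-C3 has made 23% of its change in bond order.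

Now we put the same questions to the substituted carbon at sulfur path. Its saddle point shows C9-C3 at 2.23 Å and S4-C6 at 2.99 Å at the transition state of the substituted carbon at sulfur path. Turning again to the bond orders, C9-C3 has made 20% of its change in bond order, and S4-C6 has made 13% of its change in bond order.

Where does that place the two saddle points? In the calculation, the transition state is early in both paths.

Now for the heights, and here we fix our convention: barriers are counted from the separated molecules; unless something else is named they are given in electronic energy, in the gas phase, at ωB97M-V/def2-TZVP//B3LYP-D3(BJ)/def2-SVP. Setting the two rivals side by side, from the substituted carbon at carbon path to the substituted carbon at sulfur path the barrier in electronic energy above the separated molecules at ωB97M-V/def2-TZVP//B3LYP-D3(BJ)/def2-SVP in the gas phase goes up by 3.1 kcal/mol, from 7.1 kcal/mol to 10.2 kcal/mol. As for the pair of paths, the substituted carbon at carbon path is favoured over the substituted carbon at sulfur path, of the paths computed.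

What about the far end of each path, the two products we drew? The reaction energy in electronic energy between the separate, relaxed molecules of the two sides at ωB97M-V/def2-TZVP//B3LYP-D3(BJ)/def2-SVP in the gas phase on the substituted carbon at carbon path, -89.5 kcal/mol, and that on the substituted carbon at sulfur path, -89.1 kcal/mol, are about the same.

And what do the barriers look like at the level used for the geometries? The barrier in electronic energy above the separated molecules at B3LYP-D3(BJ)/def2-SVP in the gas phase on the substituted carbon at sulfur path, 4.1 kcal/mol, is higher than that on the substituted carbon at carbon path, 1.5 kcal/mol.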